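`COc1cccc([C:6]2=[CH:3][CH2:5][C:9](=[O:8])[C@H:7]2C)c1`

Start with what hangs on the ring of the reactant. The ring has five atoms: C6, C3, C5, C9 and C7. C6 carries a phenyl ring with a methoxy group in the meta position, and C6 is doubly bonded to C3, which has one hydrogen. C5, the neighbour of C3, is a plain methylene. C7 carries a methyl group and one hydrogen, and it is bonded to C6. Between C5 and C7 sits the ketone carbon C9 with its oxygen O8.

The step as drawn is `COc1cccc([C:6]2=[CH:3][CH2:5][C:9](=[O:8])[C@H:7]2C)c1>>COc1cccc(/[C:6]([CH:3]=[CH2:5])=[CH:7]/C)c1.[C-:9]#[O+:8]`.

As drawn, from left to right, this step is a cheletropic loss of carbon monoxide from a cyclic ketone to a diene.

Both ring bonds to the ketone carbon are lost: C5-C9 breaks and C7-C9 breaks. C9 leaves with O8 as carbon monoxide. The C9-O8 bond goes from the double bond of the ketone to the triple bond of carbon monoxide. In the remaining chain, C5-C3 rises to a double bond, C6-C7 rises to a double bond, and C3-C6 drops to a single bond.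

The forecaster reasoned that the electrons move in a closed loop, so one transition state should carry the whole change. The forecaster expected no stepwise route through a diradical. The forecaster thought that two carbon-carbon bonds must go, so the step should need strong heating. The aryl group on C6 and the methyl group on C7 should bring the barrier down somewhat, since they would stabilise the growing diene.

The forecaster argued that the two breaking bonds should differ. The forecaster held that C7 should bear partial radical character better than the methylene C5, since it carries a methyl group and stands next to the aryl-bearing C6, but this is probably mistaken: an allylic radical at C5 can spread into the aryl group, and one at C7 cannot. The forecaster expected C7-C9 to stretch earlier and further, with C5-C9 catching up near the saddle point.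

The forecaster judged that the conjugation of the diene and the strong triple bond should balance the two lost bonds. A reaction so even in energy should have its transition state near the middle of the path, with both bonds stretched and neither gone.

Now for the calculation, walked from the reactant end. What follows is electronic energy at B3LYP-D3(BJ)/def2-SVP in the gas phase wherever nothing else is named, with each barrier counted from the minimum at the reactant end of the path. Bond orders are Wiberg bond orders in the IAO basis and charges are IAO charges.

The two bonds to C9 are the ones to watch on the climb. 26% into the stretch of the path in which the bonds change, the electronic energy at B3LYP-D3(BJ)/def2-SVP in the gas phase stands at 42.0 kcal/mol above the minimum at the reactant end of the path; C5-C9 is 1.99 Å long (bond order 0.68), C7-C9 is 1.67 Å long (0.84).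

Where on that stretch does the top of the climb come? The transition state comes at 55% of the stretch of the path in which the bonds change. The blind forecast that the transition state would be central holds: judged by how far the bond changes have come, the transition state is central. As for the shape of the path, the forecast that the path would run in one stage holds: the path has a single stage.

How high is that top? The calculation gives a 57.9 kcal/mol barrier in electronic energy above the minimum at the reactant end of the path at B3LYP-D3(BJ)/def2-SVP in the gas phase. Beside it stands a 60.2 kcal/mol barrier in electronic energy above the minimum at the reactant end of the path at ωB97M-V/def2-TZVP//B3LYP-D3(BJ)/def2-SVP in the gas phase. The blind forecast of 44.0 kcal/mol for the barrier in electronic energy above the minimum at the reactant end of the path at B3LYP-D3(BJ)/def2-SVP in the gas phase lies 13.9 kcal/mol under the calculated value.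

Do the two bonds to the ketone carbon go together or one after the other? C5-C9 reaches half of its change at 43% of the stretch of the path in which the bonds change, and C7-C9 reaches half of its change at 54% of that stretch. C5-C9 is further along than C7-C9 at the transition state. Regarding the sequence of the two bonds, the blind forecast that C7-C9 would change before C5-C9 along the path has the numbers leaning against it: they put C5-C9 ahead, though not by enough on every measure for a firm call.

The next place to look lies beyond the top, on the same two bonds. 75% into the stretch of the path in which the bonds change, the electronic energy at B3LYP-D3(BJ)/def2-SVP in the gas phase stands at 52.2 kcal/mol above the minimum at the reactant end of the path; C5-C9 is 2.50 Å long (bond order 0.13), C7-C9 is 2.26 Å long (0.20).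

The point at 75% of that stretch is not the path's end: its energy stands 21.0 kcal/mol above the minimum at the product end of the path. The calculation finds a 31.2 kcal/mol reaction energy in electronic energy between the minima at the two ends of the path at B3LYP-D3(BJ)/def2-SVP in the gas phase. In electronic energy at this level, the step lies uphill of the even balance that the forecaster expected.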